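Which bonds have to be made and which broken in `COC/[N:4]=[CH:1]/[N-:8][N+:9]#[C:7]C>>COC[n:4]1[c:7](C)[n:9][n:8][cH:1]1`?

As drawn, from left to right, this step is a ring closure of an N-imidoyl nitrile imine to a 4H-1,2,4-triazole.

One bond has to be made, C7-N4, and none has to be broken outright; what remains are changes of bond order along the chain. C7-N4 links the carbon of the triple bond to the nitrogen of the carbon-nitrogen double bond. C7-N9 is a triple bond in the reactant and becomes a double bond in the product. C1-N4 drops to a single bond, and N8-C1 rises to a double bond. The reactant is an open chain with a formal negative charge on N8 and a formal positive charge on N9. The product carries no formal charges. Its ring has five members, three nitrogens and two carbons. At the reacting atoms, C7 bears a methyl group, N4 bears a methoxymethyl group, and C1 bears one hydrogen.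

Energies, geometries and harmonic frequencies alike come from B3LYP-D3(BJ)/def2-SVP, gas phase; in this class one molecule becomes another; the two reaction energies told here are taken between the reactant and the product, each at its lowest located minimum, as the product side's energy less the reactant side's; each species counts as an ideal gas at 1 atm, 298.15 K. This step has an electronic reaction energy of -54.6 kcal/mol; in free energy it stands at -49.7 kcal/mol: a correction of +4.9 kcal/mol. This correction is made of +1.4 kcal/mol in zero-point energy and thermal enthalpy and +3.5 kcal/mol in the entropy term. Class aside, over 14,077 computed steps in which one molecule becomes another, none larger than 26 non-hydrogen atoms, the median correction is 0.0 kcal/mol, four in five from -1.7 kcal/mol to +2.8 kcal/mol; so a step of no known class is estimated by its electronic reaction energy unchanged, with 2.8 kcal/mol as the margin. The 33 steps counted for this class have their median correction at +4.6 kcal/mol, and four in five of the corrections lie between +4.1 kcal/mol and +6.1 kcal/mol; this step lies inside that range. The class's rule gives a further step's reaction energy in free energy as its electronic reaction energy plus 4.6 kcal/mol, give or take 1.5 kcal/mol, that range's farthest reach from its median; both margins are on the correction between the two kinds of energy, neither on the level's own error. On this step the coarser rule adds nothing: -54.6 kcal/mol against -49.7 kcal/mol computed, 4.9 kcal/mol apart, outside the coarser rule's margin of 2.8 kcal/mol. By the class's median, -54.6 kcal/mol plus 4.6 kcal/mol, the estimate for this step is -50.0 kcal/mol: a gap of 0.3 kcal/mol to the computed -49.7 kcal/mol, inside the class's margin of 1.5 kcal/mol; on this step the class's rule is the closer of the two.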